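In the pyrone `COC(=O)[c:3]1[cH:8][cH:4][cH:7]oc1=O`, the ring carbons that react are C3 and C7, and they differ in what they bear. C3 carries a methyl ester group and has no hydrogen; its ring neighbours are the lactone carbonyl carbon and C8. C7 carries one hydrogen and is bonded directly to the ring oxygen, with C4 as its other ring neighbour. The pyrone is a six-membered ring of five carbons and one oxygen. The lactone carbonyl carbon and the ring oxygen link C3 to C7 on one side, and C8 and C4, each with one hydrogen, link them on the other. In the alkene `[CH2:1]=[CH:2]c1ccsc1`, C1 is an unsubstituted methylene end. C2 carries one hydrogen and a thiophene ring, attached through a ring carbon that is not bonded to sulfur. The labelled reaction is `COC(=O)[c:3]1c(=O)o[cH:7][cH:4][cH:8]1.c1cc([CH:2]=[CH2:1])cs1>>COC(=O)[C@@:3]12C(=O)O[C@@H:7]([CH:4]=[CH:8]1)[CH2:1][C@H:2]2c1ccsc1`. The step drawn here, read from left to right, is a Diels-Alder reaction of a 2-pyrone with an alkene.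

Two bonds form. C3-C2 joins the ester-bearing carbon of the pyrone to the thiophene-bearing carbon of the alkene, and C7-C1 joins the oxygen-bearing carbon of the pyrone to the methylene end. No bond is drawn as breaking. Written with localised bonds, the pyrone has double bonds at C3-C8 and C4-C7; each drops to a single bond in the product, and C8-C4 rises to a double bond. In the alkene, C2-C1 drops to a single bond. In the product `COC(=O)[C@@:3]12[CH:8]=[CH:4][C@@H:7]([CH2:1][C@H:2]1c1ccsc1)OC2=O`, C3 is a quaternary carbon bonded to the ester group, the lactone carbonyl carbon, C8 and C2. C7 keeps its hydrogen and the ring oxygen and now also bears C1. C2 keeps its hydrogen and the thiophene ring, and C1 is a methylene group bonded to C2 and C7. A new all-carbon ring runs through C3, C8, C4, C7, C1 and C2. The product is bicyclic, with C3 and C7 as bridgeheads linked by three two-atom bridges: the lactone unit, the C8-C4 unit and the C2-C1 unit. The ester group and the lactone unit both remain in place, and C3, C7 and C2 are drawn as stereocentres.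

Energies are electronic, at B3LYP-D3(BJ)/def2-SVP in the gas phase, counted from the complex of the two partners; how far a bond has come means the share made of its change in Wiberg bond order between the path's two ends. This step's barrier is 19.4 kcal/mol and its reaction energy -13.7 kcal/mol. At the saddle point C3-C2 measures 2.66 Å (bond order 0.18) and C7-C1 measures 1.95 Å (bond order 0.52). At the saddle point the two forming bonds have come 36% of their way on the mean; its class, 181 steps computed alike, has a median of 40%, with eight of ten from 37% to 43%: this step lies at the lower edge of that span, within a point of its end. Halved at the median of their reaction energies, -14.4 kcal/mol, these steps show a median of 40% at the saddle points of the more downhill half and of 41% in the other half: within a point of each other: in this class the two halves do not part; this step is of the less downhill half. Over 167 classes computed alike the classes' saddle points lie at a median of 26% in the most downhill third of the classes, by their median reaction energies (-107.9 kcal/mol to -35.0 kcal/mol), of 39% in the middle third and of 51% in the third at the uphill end (-7.8 kcal/mol to +38.4 kcal/mol); this step's class, at -14.4 kcal/mol, stands in the middle third; for related steps textbooks know this direction, the more downhill the earlier the saddle point, as the Hammond postulate. On a next step of this step's class allow for 3 points to either side of the class's median: eight of ten or more of its steps lie within that. With the geometries unchanged, a better level, ωB97M-V/def2-TZVP, gives this step a reaction energy of -22.2 kcal/mol. At ωB97M-V/def2-TZVP the median reaction energy for this step's class would be about -21 kcal/mol in place of -14.4 kcal/mol.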